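Start with what you can read off the drawing, `c1ccc([C:8]#[N+:1][N-:9][CH:6]=[CH2:5])cc1>>c1ccc([C:8]2=[N:1][N:9]=[CH:6][CH2:5]2)cc1`. C8 carries the phenyl group and is joined to N1, which bears the formal positive charge. N9, next along the chain, bears the formal negative charge. The vinyl group hangs on N9 through C6, with C5 as its methylene end. What has to happen? C5 has to reach C8: C8-C5 is the new bond, so the chain closes. Count the ring atoms in the product and you get five. C6-C5 drops to a single bond, N9-C6 rises to a double bond, and C8-N1 is drawn triple on the left and double on the right. As drawn, from left to right, this step is a 1,5-electrocyclisation of an N-vinyl nitrile imine.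

So what do you want to know? How high is the barrier? From which zero do you count it? And how far does the number move when you change the level or the medium?

Take these in turn, and fix your convention at the outset: barriers are counted from the reactant at its lowest located minimum; unless something else is named they are given in electronic energy, in the gas phase, at ωB97M-V/def2-TZVP//B3LYP-D3(BJ)/def2-SVP. For this saddle point, the calculation finds a barrier of 13.5 kcal/mol in electronic energy above the reactant at its lowest located minimum at ωB97M-V/def2-TZVP//B3LYP-D3(BJ)/def2-SVP in the gas phase.

Now move the zero. Where does the path itself begin? It begins at a minimum of its own, and from there you read a barrier of 13.5 kcal/mol in electronic energy above the minimum at the reactant end of the path at ωB97M-V/def2-TZVP//B3LYP-D3(BJ)/def2-SVP in the gas phase.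

Next, keep the geometries and change the level. On the geometries optimised at B3LYP-D3(BJ)/def2-SVP, the saddle point's and those of the minima on both sides, the barrier in electronic energy above the reactant at its lowest located minimum in the gas phase comes to 17.6 kcal/mol at B3LYP-D3(BJ)/def2-SVP, 14.5 kcal/mol at B3LYP-D3(BJ)/6-31G(d), 16.9 kcal/mol at M06-2X/6-311+G(d,p), 16.1 kcal/mol at PBE0-D3(BJ)/def2-TZVP and 13.5 kcal/mol at ωB97M-V/def2-TZVP. You can set each of these against the level of the geometry. Take the split-valence basis with the same functional: in electronic energy in the gas phase, the change from B3LYP-D3(BJ)/def2-SVP to B3LYP-D3(BJ)/6-31G(d)//B3LYP-D3(BJ)/def2-SVP lowers the barrier, counted from the reactant at its lowest located minimum, by 3.1 kcal/mol. Then comes the Minnesota functional: in electronic energy in the gas phase, the change from B3LYP-D3(BJ)/def2-SVP to M06-2X/6-311+G(d,p)//B3LYP-D3(BJ)/def2-SVP moves the barrier, counted from the reactant at its lowest located minimum, by 0.7 kcal/mol, which counts as about the same. The hybrid with the triple-zeta basis remains: in electronic energy in the gas phase, the change from B3LYP-D3(BJ)/def2-SVP to PBE0-D3(BJ)/def2-TZVP//B3LYP-D3(BJ)/def2-SVP lowers the barrier, counted from the reactant at its lowest located minimum, by 1.5 kcal/mol.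

What about a surrounding medium? Try the polar one first: going from the gas phase to a conductor-like polarizable continuum model of acetonitrile at B3LYP-D3(BJ)/def2-SVP, in electronic energy, moves the barrier, counted from the reactant at its lowest located minimum, by 0.6 kcal/mol, which counts as about the same, and going from the gas phase to the SMD (solvation model based on density) continuum model of acetonitrile at B3LYP-D3(BJ)/def2-SVP, in electronic energy, moves the barrier, counted from the reactant at its lowest located minimum, by 0.4 kcal/mol, which counts as about the same. Now try the other one: going from the gas phase to a conductor-like polarizable continuum model of toluene at B3LYP-D3(BJ)/def2-SVP, in electronic energy, moves the barrier, counted from the reactant at its lowest located minimum, by 0.3 kcal/mol, which counts as about the same, and going from the gas phase to the SMD (solvation model based on density) continuum model of toluene at B3LYP-D3(BJ)/def2-SVP, in electronic energy, moves the barrier, counted from the reactant at its lowest located minimum, by 0.2 kcal/mol, which counts as about the same.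

Where does the step lead? The step has a reaction energy of -49.7 kcal/mol in electronic energy between the minima at the two ends of the path at ωB97M-V/def2-TZVP//B3LYP-D3(BJ)/def2-SVP in the gas phase. It also has a reaction energy of -37.8 kcal/mol in electronic energy between the minima at the two ends of the path at B3LYP-D3(BJ)/def2-SVP in the gas phase.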